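I begin with the groups in the drawing: `C[BH-:4](C)[N+:5](C)=[C:1]1CCC1>>C[B:4](C)[N:5](C)[CH:1]1CCC1`. B4 carries two methyl groups and H4, and it bears the formal minus charge. N5 carries one methyl group, sits on B4 and bears the formal plus charge. C1 is drawn double to N5. The drawing holds a four-membered carbon ring. C1 is one of its atoms, and on the left side it carries no hydrogen.

The step drawn here, read from left to right, is a hydride shift from boron to carbon in the Lewis adduct of a borane and an imine. The step starts from the Lewis adduct of the borane and the imine, and the B-N bond stays; the saddle point and the path are computed here for that adduct alone, in the gas phase.

Now I list the changes. H4-C1 forms. B4-H4 breaks. C1-N5 drops to a single bond. How long are the two reacting bonds at the saddle point? How far has each come? Where does that place the saddle point on the path?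

I take the lengths now. The optimised structure has 1.86 Å for H4-C1 and 1.27 Å for B4-H4 at the transition state. I set them beside the ends of the path: B4-H4 at 1.23 Å at the reactant end of the path and H4-C1 at 1.10 Å at the product end of the path.

Next I need a scale for progress. Here the bond orders are of Wiberg's kind, in the IAO basis and the charges are IAO charges, at B3LYP-D3(BJ)/def2-SVP. H4-C1 has made 13% of its change in bond order at the transition state. B4-H4 has made 21% of its change in bond order. On average the two forming and breaking bonds stand at 17% of their change in bond order. I place it now: the saddle point is early.

What about the bonds at N5? The calculation has a C1-N5 bond order of 1.42 at the transition state and a B4-N5 bond order of 0.62.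

Which atoms carry the motion? The saddle point has a single imaginary frequency of 332i cm-1. Of the stretching of the two forming and breaking bonds in the imaginary mode, H4-C1 makes up 98%.

Does charge shift at the two atoms that exchange H4? On B4 I read -0.02 e on B4 at the reactant end of the path, then 0.07 e on B4 at the transition state. On C1 I read 0.21 e on C1 at the reactant end of the path, then 0.28 e on C1 at the transition state.

How high is the climb? From here on, energies are given in electronic energy at ωB97M-V/def2-TZVP//B3LYP-D3(BJ)/def2-SVP in the gas phase and a barrier is counted from the minimum at the reactant end of the path, unless something else is named. The climb comes out as a barrier that comes to 27.1 kcal/mol above the minimum at the reactant end of the path, in electronic energy at ωB97M-V/def2-TZVP//B3LYP-D3(BJ)/def2-SVP in the gas phase.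

Where does the step end? The path has a single stage. It closes with a -27.2 kcal/mol reaction energy between the minima at the two ends of the path, in electronic energy at ωB97M-V/def2-TZVP//B3LYP-D3(BJ)/def2-SVP in the gas phase.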